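Trust nothing here that cannot be checked against the structures. At the reactant end of the path stands `C/[CH:8]=[CH:4]/[CH2:2][B:1]1OCCO1`. Read it atom by atom. B1 carries two oxygen atoms and the carbon C2; C2 is joined to C4; C4 is double-bonded to C8; and C8 bears a methyl group. The two oxygen atoms are tied to each other through two ring carbons. The ring is five-membered and stays untouched in the drawing.

Now the whole step as drawn: `C/[CH:8]=[CH:4]/[CH2:2][B:1]1OCCO1>>C[C@@H:8]([CH:4]=[CH2:2])[B:1]1OCCO1`. As drawn, from left to right, this step is a 1,3-borotropic shift of an allylboron compound. The drawing demands this much: B1-C8 forms, B1-C2 breaks, C4-C8 drops to a single bond and C2-C4 rises to a double bond. B1 is bonded to C2 on the left and to C8 on the right, and C4 stands between those two carbons. On the right, C8 holds the methyl group, B1 and C4, and C2 is a methylene end. Count the hydrogens too: C8 starts with one and keeps it, C4 does the same, and C2 keeps its two, so the drawing asks for no hydrogen to move. A drawing says where the atoms begin and end, and it stays silent on everything between. A claim about that middle needs numbers, and numbers need their conventions.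

For that middle, energies are given in electronic energy at B3LYP-D3(BJ)/def2-SVP in the gas phase, unless something else is named, and a barrier is counted from the minimum at the reactant end of the path. For the bonds, by bond order is meant the Wiberg bond order in the IAO basis, by charge the IAO charge.

Begin with the atoms at stake: B1, C8 and C2. How far is B1 from C8 and from C2, and what do the bond orders say? 3% into the stretch of the path in which the bonds change, the electronic energy at B3LYP-D3(BJ)/def2-SVP in the gas phase stands at 18.8 kcal/mol above the minimum at the reactant end of the path; B1-C8 is 2.50 Å long (bond order 0.09), B1-C2 is 1.57 Å long (0.92).

The next thing to pin down is the saddle point of the path. Where does the transition state lie? The transition state lies at 54% of the stretch of the path in which the bonds change. Judged by how far the bond changes have come, the transition state is central. And how high is it? The calculation finds a 42.5 kcal/mol barrier in electronic energy above the minimum at the reactant end of the path at B3LYP-D3(BJ)/def2-SVP in the gas phase. Beside it stands a 41.2 kcal/mol barrier in electronic energy above the minimum at the reactant end of the path at ωB97M-V/def2-TZVP//B3LYP-D3(BJ)/def2-SVP in the gas phase. The path has a single stage.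

Back to B1 and its two carbons. Beyond the transition state, how long are B1-C8 and B1-C2, and what bond order does each carry? 75% into the stretch of the path in which the bonds change, the electronic energy at B3LYP-D3(BJ)/def2-SVP in the gas phase stands at 34.1 kcal/mol above the minimum at the reactant end of the path; B1-C8 is 1.61 Å long (bond order 0.80), B1-C2 is 2.21 Å long (0.21). At 75% of that stretch the path is not yet at its end: the energy there lies 30.6 kcal/mol above the minimum at the product end of the path. The step carries a 3.5 kcal/mol reaction energy in electronic energy between the minima at the two ends of the path at B3LYP-D3(BJ)/def2-SVP in the gas phase.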